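The bonds to be made in `C[N-:3][N+:5]#[C:2]C(F)(F)F.C1[CH:8]=[CH:9]1>>C[N:3]1[N:5]=[C:2](C(F)(F)F)[C@H:8]2C[C@@H:9]12` are C2-C8 and N3-C9, and the bonds to be reduced in order are C2-N5 and C8-C9.

The step drawn here, read from left to right, is a 1,3-dipolar cycloaddition of a nitrile imine to an alkene.

What is `C[N-:3][N+:5]#[C:2]C(F)(F)F`? It is an open chain. A methyl group sits on N3, which carries the formal negative charge, and N3 is bonded to N5, which carries the formal positive charge. N5 is joined to C2 by a triple bond. C2 bears a trifluoromethyl group and no hydrogen. N3 and C2 are the two ends of this three-atom unit, and each of them receives one new bond.

What is `[CH:9]1=[CH:8]C1`? It is cyclopropene, a ring of three carbons. C8 and C9 are joined by the double bond, each bears one hydrogen, and a methylene group bridges the two. As drawn, C8 and C9 carry the same groups, so only the labels tell them apart.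

Which atom meets which? The carbon end, C2, bonds to C8, and the nitrogen end, N3, bonds to C9.

What happens to the existing bonds? Nothing breaks outright. C8-C9 drops to a single bond, and C2-N5 drops to a double bond. The formal charges on N3 and N5 are gone from the drawn product.

What is new in the product? A five-membered ring of N3, N5, C2, C8 and C9 now shares the C8-C9 edge with the three-membered ring. N3 keeps its methyl group and C2 its trifluoromethyl group, and C8 and C9 are now stereocentres, each with one hydrogen.

Electronic energies in the gas phase, barriers from the complex of the two partners; both levels on geometries from B3LYP-D3(BJ)/def2-SVP. A complex of the two molecules lies 4.5 kcal/mol below them at B3LYP-D3(BJ)/def2-SVP, and the saddle point 1.3 kcal/mol below them: counted from the separated molecules the barrier would be negative, so the barriers here count from the complex. One caution: in a basis of this size each partner borrows the other's basis functions once the two are close, which lowers the complex and the transition state by a few kcal/mol against the separated molecules (basis-set superposition).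

From B3LYP-D3(BJ)/def2-SVP to ωB97M-V/def2-TZVP this step's barrier goes from 3.2 kcal/mol to 5.6 kcal/mol: by +2.4 kcal/mol. Over 285 steps of the class, computed alike, that change has a median of +1.8 kcal/mol; its middle eight tenths run from +0.5 kcal/mol to +3.1 kcal/mol: this step lies inside that span. For a next step of this class computed alike: add the class's median to the barrier at B3LYP-D3(BJ)/def2-SVP and allow for 1.3 kcal/mol: in eight of ten or more of these steps the sum lay that near the barrier at ωB97M-V/def2-TZVP. For this step too the sum came within the allowance: 5.0 kcal/mol, 0.6 kcal/mol from its barrier at ωB97M-V/def2-TZVP; without the median added the miss is 2.4 kcal/mol; this step is one of the 285 steps counted.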